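`COC(=O)C[N:5](C)C.COC(=O)[CH2:1][Br:9]`

At the board we have one bond to make and one to break: N5-C1 forms and C1-Br9 breaks, in `COC(=O)C[N:5](C)C.COC(=O)[CH2:1][Br:9]>>COC(=O)C[N+:5](C)(C)[CH2:1]C(=O)OC.[Br-:9]`. The step drawn here, read from left to right, is a Menshutkin reaction (an amine with an alkyl halide).

Let us read the two partners slowly, one at a time. The amine is `COC(=O)C[N:5](C)C`: N5 carries two methyl groups and a methylene group, and that methylene group carries a methyl ester. The halide is `COC(=O)[CH2:1][Br:9]`: C1 is a methylene carbon, bonded to Br9 and to the carbonyl carbon of a second methyl ester. Both partners are neutral as drawn.

On the right of the arrow we write `COC(=O)C[N+:5](C)(C)[CH2:1]C(=O)OC` and `[Br-:9]`. N5 now has four bonds to carbon and a formal positive charge. Its two methylene arms are identical, each ending in the same ester group. Br9 stands alone as bromide, with a formal negative charge. So the left side of the arrow holds no formal charge at all, and the right side holds two, one on N5 and one on Br9, which cancel. C1 is the atom that exchanges one partner for another: it is bonded to Br9 on the left and to N5 on the right. The ester groups and the methyl groups on N5 appear unchanged on both sides of the arrow.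

We write our terms on the board: energies are given in electronic energy at B3LYP-D3(BJ)/ma-def2-SVP (with p functions on hydrogen) in a conductor-like polarizable continuum model of acetonitrile, unless something else is named, and a barrier is counted from the complex of the two partners; the geometries were optimised in that medium too. For the bonds, by bond order is meant the Wiberg bond order in the IAO basis, by charge the IAO charge. The path runs in one stage.

Now we walk from the reactant end, with our eyes on N5, C1 and Br9: 5% into the stretch of the path in which the bonds change, the electronic energy at B3LYP-D3(BJ)/ma-def2-SVP (with p functions on hydrogen) in a conductor-like polarizable continuum model of acetonitrile stands at 3.2 kcal/mol above the complex of the two partners; N5-C1 is 2.59 Å long (bond order 0.07), C1-Br9 is 2.09 Å long (0.86).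

Our attention stays on C1, the atom shared by both changing bonds.

Where does the transition state lie? The transition state comes at 42% of the stretch of the path in which the bonds change. Judged by how far the bond changes have come, the transition state is central.

How high does it stand? The calculation finds a barrier in electronic energy above the complex of the two partners at B3LYP-D3(BJ)/ma-def2-SVP (with p functions on hydrogen) in a conductor-like polarizable continuum model of acetonitrile that comes to 9.2 kcal/mol. Right beside it on the board we write a barrier in electronic energy above the complex of the two partners at ωB97M-V/def2-TZVP//B3LYP-D3(BJ)/ma-def2-SVP (with p functions on hydrogen) in a conductor-like polarizable continuum model of acetonitrile that comes to 15.2 kcal/mol.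

We go on along the path and read N5-C1 and C1-Br9 again: 50% into the stretch of the path in which the bonds change, the electronic energy at B3LYP-D3(BJ)/ma-def2-SVP (with p functions on hydrogen) in a conductor-like polarizable continuum model of acetonitrile stands at 8.7 kcal/mol above the complex of the two partners; N5-C1 is 2.13 Å long (bond order 0.41), C1-Br9 is 2.50 Å long (0.40).

At 50% of that stretch the path is not yet at its end: the energy there lies 29.1 kcal/mol above the minimum at the product end of the path. The calculation gives a reaction energy of -20.4 kcal/mol in electronic energy between the minima at the two ends of the path at B3LYP-D3(BJ)/ma-def2-SVP (with p functions on hydrogen) in a conductor-like polarizable continuum model of acetonitrile.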